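Start with what the drawing tells you, class: `Brc1ccc([C@@H:3]2[CH:8]=[CH:7][O:1]2)cc1>>Brc1ccc(/[CH:3]=[CH:8]/[CH:7]=[O:1])cc1`. On the left, take C3 first. It carries one hydrogen and an aryl ring, and that ring has a bromine atom at the position opposite its link to C3. The other two neighbours of C3 are O1 and C8. C8 and C7 each carry one hydrogen and share a double bond, and C7 is joined to O1 as well. The ring on the left has four atoms, three carbons and one oxygen. You will notice that the aryl ring stands on C3 alone: C7 and C8 hold nothing beyond their hydrogens. Now read the right side. The small ring is gone, and an open chain runs from C3 through C8 and C7 to O1, with the aryl ring still on C3. C7 keeps its hydrogen, and O1 now ends the chain.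

As drawn, from left to right, this step is a four-electron ring opening of a 2H-oxete.

Lay the two sides next to each other and the bond changes can be read off. O1-C3 breaks. O1-C7 rises to a double bond. C8-C3 rises to a double bond. C7-C8 drops to a single bond. That leaves three things open: what shape the path takes, where its summit lies, and how high that summit stands.

You need two conventions for the walk along the path. Unless something else is named, an energy here is an electronic energy at B3LYP-D3(BJ)/def2-SVP in the gas phase, and a barrier is counted from the minimum at the reactant end of the path. In the same way, charges are IAO charges and bond orders are Wiberg bond orders in the IAO basis.

What shape does the path take? The path runs in one stage. Where does the transition state lie? The transition state lies at 56% of the stretch of the path in which the bonds change. Judged by how far the bond changes have come, the transition state is central. Look at O1-C3 there: at 56% of the stretch of the path in which the bonds change the electronic energy at B3LYP-D3(BJ)/def2-SVP in the gas phase is 16.5 kcal/mol above the minimum at the reactant end of the path, with O1-C3 at 1.97 Å (bond order 0.50).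

How high is the step, then? The calculation gives a barrier in electronic energy above the minimum at the reactant end of the path at B3LYP-D3(BJ)/def2-SVP in the gas phase that comes to 16.5 kcal/mol. Beside it stands a barrier in electronic energy above the minimum at the reactant end of the path at ωB97M-V/def2-TZVP//B3LYP-D3(BJ)/def2-SVP in the gas phase that comes to 20.9 kcal/mol.

And where along the path does O1-C3 reach the midpoint of its change? O1-C3 reaches half of its change at 57% of the stretch of the path in which the bonds change.

Stay with O1-C3 for the next point: at 93% of the stretch of the path in which the bonds change the electronic energy at B3LYP-D3(BJ)/def2-SVP in the gas phase is 5.8 kcal/mol above the minimum at the reactant end of the path, with O1-C3 at 2.24 Å (bond order 0.14). The point at 93% of that stretch is not the path's end: its energy stands 39.0 kcal/mol above the minimum at the product end of the path. The whole step has a -33.2 kcal/mol reaction energy in electronic energy between the minima at the two ends of the path at B3LYP-D3(BJ)/def2-SVP in the gas phase.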